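`C[S:2]CC1OCCO1.C/C=C/[CH2:3][Cl:6]`

Before anything else, look at what sits around the atoms that will react. S2 carries a methyl group and a methylene group. That methylene leads on to a ring of five atoms, two of them oxygen. On the other partner, C3 is a methylene group bearing Cl6, and right beside it you find a carbon-carbon double bond whose far end carries a methyl group. Here is the step as drawn: `C[S:2]CC1OCCO1.C/C=C/[CH2:3][Cl:6]>>C/C=C/[CH2:3][S@@+:2](C)CC1OCCO1.[Cl-:6]`. What changes? S2-C3 forms and C3-Cl6 breaks, so sulfur ends up with three carbon groups and a positive charge, and chloride leaves as an anion. As drawn, from left to right, this step is a bimolecular alkylation of a sulfide by an alkyl halide to a sulfonium salt.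

What would you guess from the drawings alone? The forecaster pictured S2 attacking C3 from the side opposite Cl6. It reasoned that both bonds should change in one concerted passage. It thought the neighbouring double bond should lower the barrier. It expected sulfur to be a reasonable nucleophile, and it expected the ring to withdraw only slightly. It concluded that the barrier should be typical of a neutral sulfide displacing chloride from an activated primary carbon. It reasoned that trading a strong carbon-chlorine bond for a weaker bond to sulfur and creating two ions would be costly. It expected the polar medium to repay that cost only in part, and it expected the step to lie uphill in electronic energy.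

So how high is the barrier? What follows is electronic energy at ωB97M-V/def2-TZVP on geometries from B3LYP-D3(BJ)/ma-def2-SVP (with p functions on hydrogen) in a conductor-like polarizable continuum model of acetonitrile, with each barrier counted from the separated molecules, wherever nothing else is named; the geometries were optimised in that medium too. The calculation finds a barrier of 17.4 kcal/mol at ωB97M-V/def2-TZVP//B3LYP-D3(BJ)/ma-def2-SVP (with p functions on hydrogen) in a conductor-like polarizable continuum model of acetonitrile, in electronic energy, above the separated molecules. Concerning the height of the climb, the blind forecast of 22.0 kcal/mol for the barrier in electronic energy above the separated molecules at ωB97M-V/def2-TZVP//B3LYP-D3(BJ)/ma-def2-SVP (with p functions on hydrogen) in a conductor-like polarizable continuum model of acetonitrile came out 4.6 kcal/mol too high.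

Is that the only number you could quote for this saddle point? Change the kind of energy and see. Bring in the zero-point energy and you have a barrier of 17.6 kcal/mol at ωB97M-V/def2-TZVP//B3LYP-D3(BJ)/ma-def2-SVP (with p functions on hydrogen) in a conductor-like polarizable continuum model of acetonitrile, in electronic energy with zero-point energy, above the separated molecules. Enthalpy is next: the barrier, counted from the separated molecules, moves by 0.5 kcal/mol when enthalpy takes the place of electronic energy at B3LYP-D3(BJ)/ma-def2-SVP (with p functions on hydrogen) in a conductor-like polarizable continuum model of acetonitrile: the two values count as about the same. And free energy? Here the calculation arrives at a barrier of 28.9 kcal/mol at ωB97M-V/def2-TZVP//B3LYP-D3(BJ)/ma-def2-SVP (with p functions on hydrogen) in a conductor-like polarizable continuum model of acetonitrile, in free energy (harmonic, 1 atm), above the separated molecules.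

The treatment of low modes after Grimme gives each vibration an entropy between that of a harmonic oscillator and that of a free rotor, closer to the rotor the softer the vibration, and it leaves zero-point energy and enthalpy harmonic. With that treatment you get a barrier of 30.3 kcal/mol at ωB97M-V/def2-TZVP//B3LYP-D3(BJ)/ma-def2-SVP (with p functions on hydrogen) in a conductor-like polarizable continuum model of acetonitrile, in free energy (low modes after Grimme, 1 atm), above the separated molecules. Now turn to the standard state. The harmonic treatment yields a barrier of 27.0 kcal/mol at ωB97M-V/def2-TZVP//B3LYP-D3(BJ)/ma-def2-SVP (with p functions on hydrogen) in a conductor-like polarizable continuum model of acetonitrile, in free energy (harmonic, 1 M), above the separated molecules. The Grimme treatment yields a barrier of 28.4 kcal/mol at ωB97M-V/def2-TZVP//B3LYP-D3(BJ)/ma-def2-SVP (with p functions on hydrogen) in a conductor-like polarizable continuum model of acetonitrile, in free energy (low modes after Grimme, 1 M), above the separated molecules.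

Now keep the geometries and change the level of theory. The barrier in electronic energy above the separated molecules in a conductor-like polarizable continuum model of acetonitrile, always with the saddle point and the minima on both sides as optimised at B3LYP-D3(BJ)/ma-def2-SVP (with p functions on hydrogen), comes to 5.7 kcal/mol at B3LYP-D3(BJ)/ma-def2-SVP (with p functions on hydrogen), 9.4 kcal/mol at B3LYP-D3(BJ)/def2-TZVP, 14.5 kcal/mol at PBE0-D3(BJ)/def2-TZVP, 16.7 kcal/mol at ωB97X-D/def2-TZVP and 17.4 kcal/mol at ωB97M-V/def2-TZVP.

Where does the step lead? The path closes with a reaction energy of -2.5 kcal/mol at ωB97M-V/def2-TZVP//B3LYP-D3(BJ)/ma-def2-SVP (with p functions on hydrogen) in a conductor-like polarizable continuum model of acetonitrile, in electronic energy, between the minima at the two ends of the path. The geometry's own level gives a reaction energy of -6.2 kcal/mol at B3LYP-D3(BJ)/ma-def2-SVP (with p functions on hydrogen) in a conductor-like polarizable continuum model of acetonitrile, in electronic energy, between the minima at the two ends of the path. The separated species show a reaction energy of -1.9 kcal/mol at ωB97M-V/def2-TZVP//B3LYP-D3(BJ)/ma-def2-SVP (with p functions on hydrogen) in a conductor-like polarizable continuum model of acetonitrile, in electronic energy, between the separate, relaxed molecules of the two sides. The blind forecast of 7.0 kcal/mol for the reaction energy in electronic energy between the separate, relaxed molecules of the two sides at ωB97M-V/def2-TZVP//B3LYP-D3(BJ)/ma-def2-SVP (with p functions on hydrogen) in a conductor-like polarizable continuum model of acetonitrile came out 8.9 kcal/mol too high.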